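The bonds to make and break, read off `[CH:7]#[N+:6][CH2-:5].CC[C:8]#[C:9]C(=O)OC>>CC[C:8]1=[C:9](C(=O)OC)[CH2:5][N:6]=[CH:7]1`: C7-C8 forms, C5-C9 forms, and no bond is cut outright. As drawn, from left to right, this step is a 1,3-dipolar cycloaddition of a nitrile ylide to an alkyne.

Take the nitrile ylide, `[CH:7]#[N+:6][CH2-:5]`, atom by atom. Its three heavy atoms stand in a row: C7, N6, C5. C7 carries one hydrogen and is triple-bonded to N6. N6 has the formal plus charge and carries no hydrogen. C5 is a methylene end with two hydrogens and the formal minus charge, singly bonded to N6. Nothing but hydrogen sits on C7 and C5, so this molecule has no substituent at all.

Now the alkyne, `CC[C:8]#[C:9]C(=O)OC`. It is an internal alkyne: C8 and C9 share the triple bond, and each of them bears a carbon group. C8 bears an ethyl group. C9 bears the methyl ester group, with the carbonyl carbon bonded straight to C9.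

The pairing as drawn: C7, the ylide carbon with one hydrogen, meets C8, the alkyne carbon with the ethyl group. C5, the methylene end, meets C9, the alkyne carbon with the ester group.

The product is `CC[C:8]1=[C:9](C(=O)OC)[CH2:5][N:6]=[CH:7]1`, and it holds a five-membered ring. Going round it: C8 to C9, C9 to C5, C5 to N6, N6 to C7, C7 back to C8. C8-C9 drops to a double bond, and that bond stays in the ring, with the ethyl group still on C8 and the ester group still on C9. C5 is now a ring methylene between N6 and C9, and it keeps both hydrogens. C7 keeps its hydrogen, is double-bonded to N6 and is bonded to C8. N6-C5 is drawn as a single bond on both sides of the arrow. The formal plus and minus of the ylide are gone from the drawing, and the product is neutral. No hydrogen moves anywhere, and the ethyl and ester groups are drawn unchanged.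

At B3LYP-D3(BJ)/def2-SVP in the gas phase: electronic energies, counted from the complex of the two partners; a bond's progress is the share made of its change in Wiberg bond order between the path's two ends. This step's barrier is 10.4 kcal/mol and its reaction energy -88.9 kcal/mol. The saddle point in numbers: C7-C8 2.31 Å (bond order 0.25) and C5-C9 2.61 Å (bond order 0.15). 19%: so far, on the mean, the two forming bonds have come at the saddle point; over 46 steps of the class, computed alike, the median is 16%, and the middle eight tenths run from 14% to 20%: this step lies at the upper edge of that span. Of these steps the half with a reaction energy of -91.5 kcal/mol or under has its saddle points at a median of 16%, the other half at 17%: in this class the two halves do not part clearly; this step is of the less downhill half. Beside two other classes computed alike, from the most downhill on, each with its median reaction energy and the median of how far the bonds have come at its saddle points: this step's class, 46 steps: -91.5 kcal/mol, 16%; a cycloreversion of a primary ozonide to a carbonyl oxide and a carbonyl compound, 32 steps: -10.1 kcal/mol, 54%; a [2+2] cycloreversion of a cyclobutanone to a ketene and an alkene, 32 steps: +22.7 kcal/mol, 52%.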